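Take the bonds to be made and broken, by their atom labels, in `C/[CH:6]=[CH:2]/[CH:8]=[CH:1]\[C:5](C)=[C:4]=O>>C[C@H:6]1[CH:2]=[CH:8][CH:1]=[C:5](C)[C:4]1=O`. The step drawn here, read from left to right, is a six-electron ring closure of a dienylketene to a cyclohexa-2,4-dienone. C4-C6 is the one bond that forms, and no bond breaks outright. The reactant is an open chain of six carbons, running C6, C2, C8, C1, C5, C4. C6 carries one hydrogen and a methyl group. C2-C6 is drawn as a trans double bond and C1-C8 as a cis double bond, with C8-C2 a single bond between them. C5 carries the second methyl group and is double-bonded to C4, and C4 is double-bonded to oxygen, which makes up the ketene end. In the step, C2-C6 drops to a single bond, C8-C2 rises to a double bond, C1-C8 drops to a single bond, C5-C1 rises to a double bond, and C4-C5 drops to a single bond. The product has a new six-membered carbon ring: C6 now bears one hydrogen and its methyl group as a drawn stereocentre, and C4 is a ring ketone carbon. In this class one molecule passes through the saddle point; its barriers here are measured from the reactant at its lowest located minimum, at B3LYP-D3(BJ)/def2-SVP, on that level's own geometries and harmonic frequencies, the gas ideal at 1 atm, 298.15 K. A Gibbs free energy of activation adds to the electronic barrier the changes in zero-point energy, thermal enthalpy and, times minus the temperature, entropy. +1.5 kcal/mol: that is the correction of this step, whose barrier is 8.5 kcal/mol in electronic energy and 10.0 kcal/mol in free energy. Among 122 steps of this class the correction runs from +0.5 kcal/mol to +2.1 kcal/mol in four cases of five, with +1.3 kcal/mol as its median; the step told here lies inside that range. For a further step of the class: its electronic barrier plus 1.3 kcal/mol, margin 0.8 kcal/mol: enough in at least four of five counted steps. 8.5 kcal/mol plus 1.3 kcal/mol makes 9.8 kcal/mol; computed: 10.0 kcal/mol; the gap, 0.2 kcal/mol, lies inside the margin.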